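Take a look at the drawing with me, and start with what sits on the reacting atoms: `CCO[C:9]1=[CH:8][C@@H:6](c2ccccc2)[N:1]=[N:2][CH2:3]1>>CCO[C:9](/[CH:8]=[CH:6]\c1ccccc1)=[CH2:3].[N:1]#[N:2]`. The step drawn here, read from left to right, is a retro-Diels-Alder loss of dinitrogen from a 3,6-dihydropyridazine to a diene. What do you find at C6? It carries a phenyl group and one hydrogen, it is a stereocentre as drawn, and it is bonded to N1. What stands at the other end of the nitrogen pair? N2 is bonded to C3, a methylene carbon, and C3 is bonded to C9. C9 carries the ethoxy group through its oxygen and shares a double bond with C8, which bears one hydrogen. The reactant's ring has six atoms: C9, C8, C6, N1, N2 and C3. Which bonds must go? Two of them: C6-N1 breaks and C3-N2 breaks. What becomes of the two nitrogens? They leave as one molecule, `[N:1]#[N:2]`, and N2-N1, drawn double in the reactant, is drawn triple there. And the carbons? C6-C8 rises to a double bond, C8-C9 drops to a single bond, and C9-C3 rises to a double bond. The diene `[CH2:3]=[C:9](/[CH:8]=[CH:6]\c1ccccc1)OCC` ends in the methylene at C3 on one side and in the phenyl-bearing C6 on the other, with C9 and the phenyl group drawn cis across C6-C8. Barriers are told in electronic energy, at B3LYP-D3(BJ)/def2-SVP; the zero of every barrier is the reactant at its lowest located minimum; every structure stays as optimised in the gas phase; a solvent model changes the energy alone. This step's barrier stands at 14.1 kcal/mol in the gas phase and at 15.0 kcal/mol in a conductor-like polarizable continuum model of toluene: a change of +0.9 kcal/mol. In the class as counted, 345 steps, a median shift of +1.0 kcal/mol is found, and a span of +0.5 kcal/mol to +1.2 kcal/mol for eight of ten; this step, itself counted, lies within that span. For a further step that belongs to this class, the barrier in the gas phase plus 1.0 kcal/mol serves as the estimate of the one in the conductor-like model of toluene; the margin on that is 0.5 kcal/mol, the span's greatest distance from the median; such a margin leaves the continuum model's own error aside. This step's barrier by the rule is 14.1 kcal/mol plus 1.0 kcal/mol, which is 15.1 kcal/mol; the calculation in the conductor-like model of toluene gives 15.0 kcal/mol; the gap, 0.1 kcal/mol, lies inside the margin; without the 1.0 kcal/mol of the rule the gap is 0.9 kcal/mol.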